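`C[C:4](=O)[O:7]/[C:5](C)=[N:9]/c1cccc(F)c1`

The bond to be made, N9-C4, and the bond to be broken, O7-C4, stand in the step `C[C:4](=O)[O:7]/[C:5](C)=[N:9]/c1cccc(F)c1>>C[C:4](=O)[N:9](c1cccc(F)c1)[C:5](C)=[O:7]`. As drawn, from left to right, this step is a Mumm rearrangement. On the left stands `C[C:4](=O)[O:7]/[C:5](C)=[N:9]/c1cccc(F)c1`, an open-chain molecule in which O7 links two carbons. One of them, C4, is the carbonyl carbon of an acetyl group: besides O7 it carries a methyl group and a doubly bonded oxygen. The other, C5, carries a methyl group, the single bond to O7 and a double bond to N9. N9 carries a phenyl ring with fluorine meta to the ring carbon bonded to nitrogen, and it has no bond to C4. On the right stands `C[C:4](=O)[N:9]([C:5](C)=[O:7])c1cccc(F)c1`, an imide, in which C4 has passed from O7 to N9. C5-O7 rises to a double bond, which makes O7 a carbonyl oxygen, and C5-N9 drops to a single bond. N9 has three single bonds, to the ring, to C4 and to C5, and the two acetyl groups on it are alike as drawn. One set of geometries, optimised at B3LYP-D3(BJ)/def2-SVP, serves both levels; each reaction energy is taken between the reactant and the product, each at its lowest located minimum; the comparison is of electronic energies in the gas phase. For this step the calculation gives a reaction energy of -11.0 kcal/mol at B3LYP/def2-SVP and of -13.7 kcal/mol at B3LYP-D3(BJ)/def2-SVP; the shift is -2.7 kcal/mol. In this class, with 147 steps counted, the same change of level shifts the reaction energy by -2.5 kcal/mol in the median, by -3.3 kcal/mol to -1.1 kcal/mol in eight of ten; among those counted, this step lies inside that span. For a further step of this class, the class's rule gives its reaction energy at B3LYP-D3(BJ)/def2-SVP as the one at B3LYP/def2-SVP less 2.5 kcal/mol; the margin is 1.4 kcal/mol, as far as that span reaches from the median; what the margin covers is the shift's spread among the counted steps, not the error of either level. Worked on this step, -11.0 kcal/mol less 2.5 kcal/mol makes -13.5 kcal/mol; at B3LYP-D3(BJ)/def2-SVP the calculation gives -13.7 kcal/mol; the difference, 0.2 kcal/mol, is inside the margin.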